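When `O=C=C(F)F` meets `C#CC(C)C`, which way round does the ring close?

Let us start with what the two paths share: the same two molecules, and a ring still to be built. In `O=[C:8]=[C:5](F)F`, C8 carries the oxygen and C5 carries the two fluorines. In `CC(C)[C:4]#[CH:6]`, C4 carries the isopropyl group and C6 carries the hydrogen. Each product holds a four-membered ring, so each carbon of the one molecule must find a partner in the other, and there are two ways of pairing them.

The names of the paths say which alkyne carbon reaches the carbonyl carbon. The unsubstituted carbon to carbonyl carbon path is drawn as `O=[C:8]=[C:5](F)F.CC(C)[C:4]#[CH:6]>>CC(C)[C:4]1=[CH:6][C:8](=O)[C:5]1(F)F`. Here C8-C6 forms and C5-C4 forms. The substituted carbon to carbonyl carbon path is drawn as `O=[C:8]=[C:5](F)F.CC(C)[C:4]#[CH:6]>>CC(C)[C:4]1=[CH:6][C:5](F)(F)[C:8]1=O`. Here C8-C4 forms and C5-C6 forms. On both paths, C5-C8 drops to a single bond and C4-C6 drops from a triple to a double bond. Look at what separates the two products: in one, the carbon bearing the isopropyl group is bonded to the carbon with the fluorines; in the other, it is bonded to the carbonyl carbon.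

That leaves three questions open. How far have the new bonds come at each transition state? How high is each barrier? And in what way do the two transition states differ?

We can follow each path in turn, beginning with the unsubstituted carbon to carbonyl carbon path. Its optimised transition state has lengths of 2.78 Å for C5-C4 and 1.96 Å for C8-C6 at the transition state of the unsubstituted carbon to carbonyl carbon path. To put a figure on progress, we need a measure of bonding: bond orders are Wiberg bond orders in the IAO basis, at B3LYP-D3(BJ)/def2-SVP. On that measure, the two forming bonds have made 21% of their change in bond order on average at the transition state of the unsubstituted carbon to carbonyl carbon path.

Now turn to the substituted carbon to carbonyl carbon path, with its other pairing of the same four carbons. Its transition state has lengths of 2.71 Å for C5-C6 and 1.93 Å for C8-C4 at the transition state of the substituted carbon to carbonyl carbon path. For this structure, the two forming bonds have made 23% of their change in bond order on average.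

With both structures in view, we can ask about energies. Unless something else is named, an energy here is an electronic energy at ωB97M-V/def2-TZVP on geometries from B3LYP-D3(BJ)/def2-SVP in the gas phase and a barrier is counted from the separated molecules. Setting the two paths side by side, going from the substituted carbon to carbonyl carbon path to the unsubstituted carbon to carbonyl carbon path lowers the barrier in electronic energy above the separated molecules at ωB97M-V/def2-TZVP//B3LYP-D3(BJ)/def2-SVP in the gas phase by 1.3 kcal/mol, from 6.7 kcal/mol to 5.4 kcal/mol. That gives the verdict of this comparison: the unsubstituted carbon to carbonyl carbon path is favoured over the substituted carbon to carbonyl carbon path, of the paths computed.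

Do the two products differ in energy as well? For the two sides of each reaction, the reaction energy in electronic energy between the separate, relaxed molecules of the two sides at ωB97M-V/def2-TZVP//B3LYP-D3(BJ)/def2-SVP in the gas phase on the substituted carbon to carbonyl carbon path, -74.0 kcal/mol, and that on the unsubstituted carbon to carbonyl carbon path, -74.5 kcal/mol, are about the same.

What, then, sets the transition states apart? Begin with their position along the path: the transition state is early in both paths. Next, compare the progress of bonding on the two paths: the mean share of their change in bond order that the two forming bonds have made at the transition state of the substituted carbon to carbonyl carbon path, 23%, and that at the transition state of the unsubstituted carbon to carbonyl carbon path, 21%, are about the same.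

Which of the two new bonds has come further within each structure? Taking the unsubstituted carbon to carbonyl carbon path again, at the transition state of the unsubstituted carbon to carbonyl carbon path, C5-C4 is less advanced than C8-C6. Over on the other path, C8-C4 is further along than C5-C6 at the transition state of the substituted carbon to carbonyl carbon path.

How evenly do the two bonds form on each path? One number per path answers that: the synchronicity at the transition state of the unsubstituted carbon to carbonyl carbon path, 0.39, is smaller than that at the transition state of the substituted carbon to carbonyl carbon path, 0.45.

Finally, here is the pair of barriers from the method that supplied the geometries, for you to set beside the gap above: the barrier in electronic energy above the separated molecules at B3LYP-D3(BJ)/def2-SVP in the gas phase on the unsubstituted carbon to carbonyl carbon path, 1.1 kcal/mol, is lower than that on the substituted carbon to carbonyl carbon path, 2.4 kcal/mol.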